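What has to happen to the bonds in this step, `COC(=O)[C:7]1=[C:2](c2cccc(F)c2)[CH2:5][C:9](=[O:4])[CH2:6]1>>COC(=O)[C:7]([C:2](c1cccc(F)c1)=[CH2:5])=[CH2:6].[C-:9]#[O+:4]`?

Two bonds have to break, C5-C9 and C6-C9, and both of them end at the same carbon. The step drawn here, read from left to right, is a cheletropic loss of carbon monoxide from a cyclic ketone to a diene. Take the left side of the arrow as the starting point. The reactant, `COC(=O)[C:7]1=[C:2](c2cccc(F)c2)[CH2:5][C:9](=[O:4])[CH2:6]1`, has a five-membered ring made of carbon alone, with the atoms C7, C2, C5, C9 and C6 in that sequence. C9 is the ketone carbon, double-bonded to O4, and its two ring neighbours, C5 and C6, are methylene carbons. C7 and C2 share the double bond of the ring. C7 carries a methyl ester group, and C2 carries a phenyl ring with a fluorine at its meta position.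

The right side of the arrow holds two molecules. One is carbon monoxide, `[C-:9]#[O+:4]`, made of C9 and O4 and drawn with a formal negative charge on C9 and a formal positive charge on O4. C9-O4 rises to a triple bond. The other is the diene `[CH2:6]=[C:7]([C:2](=[CH2:5])c1cccc(F)c1)C(=O)OC`, an open chain whose four carbons run C6, C7, C2, C5, with C5 and C6 as its methylene ends. C5-C2 rises to a double bond, and C7-C6 rises to a double bond. C2-C7 drops to a single bond. No pair of atoms that stands unbonded on the left is bonded on the right.

The comparison is of electronic energies in the gas phase; by reaction energy is meant the difference between the separate, relaxed molecules of the two sides; one set of geometries, optimised at B3LYP-D3(BJ)/def2-SVP, serves both levels. From B3LYP-D3(BJ)/def2-SVP to ωB97M-V/def2-TZVP this step's reaction energy goes from 32.0 kcal/mol to 24.9 kcal/mol; the shift is -7.1 kcal/mol. Over 454 counted steps of this class, the median shift is -4.6 kcal/mol and eight of ten fall between -6.5 kcal/mol and -3.4 kcal/mol; this step, one of those counted, lies under that span. As to a further step of the class, take 4.6 kcal/mol off the value at B3LYP-D3(BJ)/def2-SVP, and the result estimates its reaction energy at ωB97M-V/def2-TZVP, with a margin of 1.9 kcal/mol, as far as that span reaches from the median; such a margin covers the move from one level to the other and says nothing of the error left at the second. For this step the rule yields 32.0 kcal/mol less 4.6 kcal/mol, that is 27.4 kcal/mol; at ωB97M-V/def2-TZVP the calculation gives 24.9 kcal/mol; 2.5 kcal/mol apart, outside the margin.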